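`[C@H:8]1([O:9]C(=O)c2ccc(O)c(c2)O)[C@@H:4]([CH2:3][O:1][C@H:10]([O:5]C(c2cc(c(O)cc2)O)=O)[C@@H:2]1[O:6]C(=O)c1cc(c(cc1)O)O)[O:7]C(=O)c1cc(O)c(cc1)O`

The ring C10-C2-C8-C4-C3-O1 is the part that moves in this sugar ester: `[C@H:8]1([O:9]C(=O)c2ccc(O)c(c2)O)[C@@H:4]([CH2:3][O:1][C@H:10]([O:5]C(c2cc(c(O)cc2)O)=O)[C@@H:2]1[O:6]C(=O)c1cc(c(cc1)O)O)[O:7]C(=O)c1cc(O)c(cc1)O`. The step is a tetrahydropyran ring leaving its chair. C10 is bonded to the ring oxygen O1 and to O5, which makes it the acetal carbon of the ring. C2 bears O6, C8 bears O9 and C4 bears O7, and each of these oxygens, like O5, carries a dihydroxybenzoyl ester, while C3 is a methylene between C4 and O1. The origin of the geometries and energies is the neural network potential OrbMol v2. The drawing fixes the configuration at C10, C2, C8 and C4 but leaves the fold of the ring open. Where does each ester stand in the starting chair, and is that chair the lower of the pair? Into what form does the ring pass, how far does its puckering change, and what energy does the step take? The chair is the one in which O5 on C10 is axial, O6 on C2 is equatorial, O9 on C8 is equatorial and O7 on C4 is equatorial. Whether this chair is the lower of the two was not computed. The potential imitates ωB97M-V in def2-TZVPD. The ring begins as a chair and finishes as a twist-boat. The ring's puckering amplitude is 0.58 Å in the chair, 0.60 Å at the top and 0.78 Å in the twist-boat. Values are gas-phase electronic energy, counted from the starting minimum. The ring passes through a saddle point 6.9 kcal/mol above the start. The path started from one initial conformer. The twist-boat holds a return barrier of 2.6 kcal/mol, and the end lies 4.3 kcal/mol above the start. The step ends short of the inverted chair, which was left out.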